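Let me set this up and take it one step at a time. I begin at the reactant end of the path, with the open molecule `[N-:1]=[N+:5]=[N:4][c:7]1ccc(F)c[n:9]1`. I read the ring. It has six members: five carbons and one nitrogen. That nitrogen is N9. Its neighbour C7 carries a chain of three nitrogens, N4, N5 and N1, with N4 on C7 and N1 at the free end. N5 has a formal positive charge. N1 has a formal negative charge. The fluorine stands on the ring carbon opposite C7. Here N9 and N1 share no bond.

Now I write the whole step as drawn: `Fc1cc[c:7]([N:4]=[N+:5]=[N-:1])[n:9]c1>>Fc1cc[c:7]2[n:4][n:5][n:1][n:9]2c1`.

As drawn, from left to right, this step is an azide-tetrazole ring closure.

I compare the two sides atom by atom. Every atom on the left appears on the right. Nothing joins and nothing leaves. One molecule goes in and one molecule comes out. The fluorine stays on its carbon. The formal charges are gone on the right.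

On the left, N1 is bonded to N5 alone. On the right, N1 is bonded to N9 as well, so N9-N1 forms. No bond breaks as drawn. The product holds a new five-membered ring. Its atoms are C7, N4, N5, N1 and N9. Besides N9-N1, the changing bonds are C7-N4, N5-N1 and, as drawn, N4-N5.

I need to fix my terms. Charges are IAO charges and bond orders are Wiberg bond orders in the IAO basis. So what is open? Where on the path does the transition state lie? How high is it? In how many stages do the bonds change?

I also need a scale for the energies. Barriers are counted from the minimum at the reactant end of the path; unless something else is named they are given in electronic energy, in the gas phase, at B3LYP-D3(BJ)/def2-SVP.

The atoms to watch are N9 and N1. I stop on the climb and look at the distance between them. At 25% of the stretch of the path in which the bonds change the electronic energy at B3LYP-D3(BJ)/def2-SVP in the gas phase is 19.5 kcal/mol above the minimum at the reactant end of the path, with N9-N1 at 2.20 Å (bond order 0.23).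

Next I look for the top of the climb. Where is it? The transition state lies at 49% of the stretch of the path in which the bonds change. Judged by how far the bond changes have come, the transition state is early.

I note its height. The climb comes out as a barrier of 21.7 kcal/mol in electronic energy above the minimum at the reactant end of the path at B3LYP-D3(BJ)/def2-SVP in the gas phase. Beside it stands a barrier of 21.0 kcal/mol in electronic energy above the minimum at the reactant end of the path at ωB97M-V/def2-TZVP//B3LYP-D3(BJ)/def2-SVP in the gas phase.

Now the stages. How many are there? Along the path the bonds change in one stage.

And the one bond that forms: where on the stretch does it stand midway in its change? N9-N1 reaches half of its change at 60% of the stretch of the path in which the bonds change.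

I move past the top and keep my eye on the same two atoms. At 75% of the stretch of the path in which the bonds change the electronic energy at B3LYP-D3(BJ)/def2-SVP in the gas phase is 17.4 kcal/mol above the minimum at the reactant end of the path, with N9-N1 at 1.67 Å (bond order 0.82).

The point at 75% of that stretch is not the path's end: its energy stands 14.4 kcal/mol above the minimum at the product end of the path. The step carries a 3.0 kcal/mol reaction energy in electronic energy between the minima at the two ends of the path at B3LYP-D3(BJ)/def2-SVP in the gas phase. On the same geometries the more reliable ωB97M-V/def2-TZVP gives this step a reaction energy of -2.8 kcal/mol. In electronic energy the step is therefore downhill, not uphill.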